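Start with what hangs on the ring in `CO[C:4](=O)[C@@:7]1(C)[CH:1]=[CH:6][C:5](c2ccccc2Cl)=[CH:3]1>>CO[C:4](=O)[C@H:3]1[C:7](C)=[CH:1][CH:6]=[C:5]1c1ccccc1Cl`. On the left, C7 carries the methyl group and the ester carbon C4, and its ring neighbours are C1 and C3. C3 bears a hydrogen and nothing else, and C5, next along the ring, bears the chlorophenyl ring. On the right the methyl group is still on C7 and the chlorophenyl ring is still on C5, but the ester group is now bonded to C3, which also keeps its hydrogen. C4-C7 breaks and C4-C3 forms. Around the ring, C7-C1 rises to a double bond, C5-C6 rises to a double bond, C3-C5 drops to a single bond and C6-C1 drops to a single bond.

The step drawn here, read from left to right, is a [1,5]-sigmatropic shift of an acyl group around a cyclopentadiene ring.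

The forecaster pictured C4 bridging C7 and C3 in the transition state. It reasoned that the carbonyl group would take up electron density from the ring carbons. A barrier well below those of alkyl shifts should result from that. The forecaster reasoned that both bonds would change through the same bridge, so the two changes should run in concert with neither leading. The forecaster judged the step close to thermoneutral, so the transition state should sit roughly midway between the two ends. It expected no intermediate and no hidden pause, so the path should be a single smooth stage.

Now the calculation. Unless something else is named, an energy here is an electronic energy at B3LYP-D3(BJ)/def2-SVP in the gas phase, and a barrier is counted from the minimum at the reactant end of the path. For the two bonds at C4, by bond order is meant the Wiberg bond order in the IAO basis. Follow C4-C3 and C4-C7 along the path: 3% into the stretch of the path in which the bonds change, the electronic energy at B3LYP-D3(BJ)/def2-SVP in the gas phase stands at 7.3 kcal/mol above the minimum at the reactant end of the path; C4-C3 is 2.21 Å long (bond order 0.07), C4-C7 is 1.57 Å long (0.86).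

Where does the transition state lie? The transition state lies at 49% of the stretch of the path in which the bonds change. How do C4-C3 and C4-C7 stand there? 49% into the stretch of the path in which the bonds change, the electronic energy at B3LYP-D3(BJ)/def2-SVP in the gas phase stands at 24.7 kcal/mol above the minimum at the reactant end of the path; C4-C3 is 1.84 Å long (bond order 0.46), C4-C7 is 1.86 Å long (0.45). The blind forecast that the transition state would be central holds: the two forming and breaking bonds have made 49% of their change in bond order at the transition state, on average: by that measure (under 40% early, over 60% late) it is central; where it lies on the way, in per cent of the stretch, is another measure.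

The climb to this point comes out as a 27.9 kcal/mol barrier in electronic energy above the minimum at the reactant end of the path at ωB97M-V/def2-TZVP//B3LYP-D3(BJ)/def2-SVP in the gas phase. Beside it stands a 24.7 kcal/mol barrier in electronic energy above the minimum at the reactant end of the path at B3LYP-D3(BJ)/def2-SVP in the gas phase. The blind forecast of 27.0 kcal/mol for the barrier in electronic energy above the minimum at the reactant end of the path at B3LYP-D3(BJ)/def2-SVP in the gas phase was 2.3 kcal/mol too high.

Do the two bonds at C4 change one after the other, or side by side? The blind forecast that the two bonds would change together along the path holds: along the path C4-C7 and C4-C3 change together. As for the shape of the whole path, the forecast that the path would run in one stage holds: along the path the bonds change in one stage.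

Beyond the barrier, look once more at C4-C3 and C4-C7: 99% into the stretch of the path in which the bonds change, the electronic energy at B3LYP-D3(BJ)/def2-SVP in the gas phase stands at 3.4 kcal/mol above the minimum at the reactant end of the path; C4-C3 is 1.55 Å long (bond order 0.89), C4-C7 is 2.26 Å long (0.06). At 99% of that stretch the path is not yet at its end: the energy there lies 10.0 kcal/mol above the minimum at the product end of the path. The calculation gives a reaction energy of -6.6 kcal/mol in electronic energy between the minima at the two ends of the path at B3LYP-D3(BJ)/def2-SVP in the gas phase. At this level and between these minima, the step is more downhill than the forecaster's guess of close to thermoneutral.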